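Here is the step, `N#Cc1cccc([C:2]#[N+:7][O-:3])c1.CO[C:1]#[CH:6]>>CO[c:1]1[o:3][n:7][c:2](-c2cccc(C#N)c2)[cH:6]1`: which bonds have to be made, which are gone, and what is each molecule on its side of the arrow?

The bonds to be made are C2-C6 and O3-C1. No pair of bonded atoms comes apart.

As drawn, from left to right, this step is a 1,3-dipolar cycloaddition of a nitrile oxide to an alkyne.

Take the left side one molecule at a time. The first is a benzene ring carrying two groups with one ring carbon between them: a cyano group and the nitrile oxide group. In the nitrile oxide group, C2 is the carbon attached to the benzene ring and is triple-bonded to N7. N7 bears a formal positive charge and is singly bonded to O3, which bears a formal negative charge. The second molecule is small: a methoxy group sits on C1, and C1 is triple-bonded to C6, the end carbon of the alkyne, which carries a hydrogen.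

The right side holds one molecule with no formal charges, built around a five-membered ring, an isoxazole, whose atoms run O3, N7, C2, C6, C1. The new bond C2-C6 joins the nitrile oxide carbon to the hydrogen-bearing alkyne carbon, and the new bond O3-C1 joins the oxygen to the methoxy-bearing alkyne carbon. The methoxy group on C1 and the cyano-substituted benzene ring on C2 are separated by C6, the one ring atom with a hydrogen.

All energies are electronic energies in the gas phase; one set of geometries, optimised at B3LYP-D3(BJ)/def2-SVP, serves both levels; by reaction energy is meant the difference between the separate, relaxed molecules of the two sides. This step's reaction energy reads -92.1 kcal/mol at B3LYP-D3(BJ)/def2-SVP and -96.6 kcal/mol at ωB97M-V/def2-TZVP, a shift of -4.5 kcal/mol. Over 231 counted steps of this class, the median shift is -3.5 kcal/mol, with eight of ten between -4.5 kcal/mol and -2.6 kcal/mol; this step is among those counted and lies at the lower end of that span. As to a further step of the class, the reaction energy at ωB97M-V/def2-TZVP is estimated as the one at B3LYP-D3(BJ)/def2-SVP less 3.5 kcal/mol, with a margin of 1.0 kcal/mol, that span's farthest reach from its median; that margin is on the change of level alone. On this step: -92.1 kcal/mol less 3.5 kcal/mol gives -95.6 kcal/mol, against -96.6 kcal/mol at ωB97M-V/def2-TZVP, 1.0 kcal/mol away, inside the margin.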